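`CC(=O)c1ccc([C@@H:2]([O:3][CH:6]=[CH2:5])[CH:4]=[CH2:7])cc1`

A: Start with the reactant. C2 carries the aryl ring with its para acetyl group, the oxygen O3, and a vinyl group made of C4 and C7. O3 carries a second vinyl group, made of C6 and C5. The step as drawn is `CC(=O)c1ccc([C@@H:2]([O:3][CH:6]=[CH2:5])[CH:4]=[CH2:7])cc1>>CC(=O)c1ccc(/[CH:2]=[CH:4]\[CH2:7][CH2:5][CH:6]=[O:3])cc1`.

B: What changes in that drawing?

A: C5-C7 forms and O3-C2 breaks. C6-O3 rises to a double bond and C2-C4 rises to a double bond, while C5-C6 drops to a single bond and C4-C7 drops to a single bond. In the product, C2 and C4 form the alkene that bears the aryl ring, and C6 with O3 is the aldehyde group.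

A: As drawn, from left to right, this step is a Claisen-type [3,3]-sigmatropic rearrangement of an allyl vinyl or allyl aryl ether, sulfide or amine.

B: Where do the structures come from?

A: The saddle point and the minima on both sides were optimised at B3LYP-D3(BJ)/def2-SVP, in gas phase. At the saddle point the reacting atoms form a ring of six atoms, a chair. Every other level is a single point on those geometries.

B: Two questions, then. How high is the barrier, and how far does the number differ from level to level?

A: Unless something else is named, barriers are counted from the reactant at its lowest located minimum and given in electronic energy, in the gas phase, at B3LYP-D3(BJ)/def2-SVP. The calculation gives a barrier of 25.5 kcal/mol in electronic energy above the reactant at its lowest located minimum at B3LYP-D3(BJ)/def2-SVP in the gas phase. For the whole step there is a reaction energy that comes to -20.3 kcal/mol in electronic energy between the reactant and the product, each at its lowest located minimum at B3LYP-D3(BJ)/def2-SVP in the gas phase.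

B: And with the dispersion term left out, at B3LYP/def2-SVP?

A: That calculation has a barrier of 28.0 kcal/mol in electronic energy above the reactant at its lowest located minimum at B3LYP/def2-SVP//B3LYP-D3(BJ)/def2-SVP in the gas phase. The step as a whole comes with a reaction energy that comes to -21.0 kcal/mol in electronic energy between the reactant and the product, each at its lowest located minimum at B3LYP/def2-SVP//B3LYP-D3(BJ)/def2-SVP in the gas phase. At B3LYP-D3(BJ)/def2-SVP, in electronic energy, the D3(BJ) dispersion term lowers the barrier, counted from the reactant at its lowest located minimum, by 2.5 kcal/mol.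

B: And the other basis set?

A: There the saddle point stands at a barrier of 24.2 kcal/mol in electronic energy above the reactant at its lowest located minimum at B3LYP-D3(BJ)/def2-TZVP//B3LYP-D3(BJ)/def2-SVP in the gas phase. Beside it comes a reaction energy that comes to -19.3 kcal/mol in electronic energy between the reactant and the product, each at its lowest located minimum at B3LYP-D3(BJ)/def2-TZVP//B3LYP-D3(BJ)/def2-SVP in the gas phase. From B3LYP-D3(BJ)/def2-SVP to B3LYP-D3(BJ)/def2-TZVP//B3LYP-D3(BJ)/def2-SVP the barrier, counted from the reactant at its lowest located minimum, falls by 1.3 kcal/mol; both barriers are in electronic energy in the gas phase.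

B: What about PBE0-D3(BJ)/def2-SVP?

A: Computed single points give a barrier of 28.6 kcal/mol in electronic energy above the reactant at its lowest located minimum at PBE0-D3(BJ)/def2-SVP//B3LYP-D3(BJ)/def2-SVP in the gas phase. Next to that stands a reaction energy that comes to -21.6 kcal/mol in electronic energy between the reactant and the product, each at its lowest located minimum at PBE0-D3(BJ)/def2-SVP//B3LYP-D3(BJ)/def2-SVP in the gas phase. From B3LYP-D3(BJ)/def2-SVP to PBE0-D3(BJ)/def2-SVP//B3LYP-D3(BJ)/def2-SVP the barrier, counted from the reactant at its lowest located minimum, rises by 3.1 kcal/mol; both barriers are in electronic energy in the gas phase.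

B: And ωB97X-D/def2-SVP?

A: The saddle point now lies at a barrier of 32.9 kcal/mol in electronic energy above the reactant at its lowest located minimum at ωB97X-D/def2-SVP//B3LYP-D3(BJ)/def2-SVP in the gas phase. For the product there is a reaction energy that comes to -21.2 kcal/mol in electronic energy between the reactant and the product, each at its lowest located minimum at ωB97X-D/def2-SVP//B3LYP-D3(BJ)/def2-SVP in the gas phase. From B3LYP-D3(BJ)/def2-SVP to ωB97X-D/def2-SVP//B3LYP-D3(BJ)/def2-SVP the barrier, counted from the reactant at its lowest located minimum, rises by 7.4 kcal/mol; both barriers are in electronic energy in the gas phase.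

B: And the last one, with its other basis set?

A: Here the step has a barrier of 30.8 kcal/mol in electronic energy above the reactant at its lowest located minimum at ωB97X-D/6-311+G(d,p)//B3LYP-D3(BJ)/def2-SVP in the gas phase. With it goes a reaction energy that comes to -21.1 kcal/mol in electronic energy between the reactant and the product, each at its lowest located minimum at ωB97X-D/6-311+G(d,p)//B3LYP-D3(BJ)/def2-SVP in the gas phase. From B3LYP-D3(BJ)/def2-SVP to ωB97X-D/6-311+G(d,p)//B3LYP-D3(BJ)/def2-SVP the barrier, counted from the reactant at its lowest located minimum, rises by 5.3 kcal/mol; both barriers are in electronic energy in the gas phase.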